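`[CoH:1]<-1(<-[C-]#[O+])(<-[CH2:4]=[CH:3]1Cn1c(=O)[nH]c(Nc2ccc(C)c(c2)CC)cc1=O)(<-[C-:5]#[O+])<-[P:6](C)(C)C`

Next to the metal sit a hydrogen, H1, and an alkene held side-on through C3 and C4. C3 carries a methylene arm ending in a uracil ring, and that ring bears an amino group with an ethyl- and methyl-substituted phenyl ring. The cobalt complex and its product are `[CoH:1]<-1(<-[C-]#[O+])(<-[CH2:4]=[CH:3]1Cn1c(=O)[nH]c(Nc2ccc(C)c(c2)CC)cc1=O)(<-[C-:5]#[O+])<-[P:6](C)(C)C>>[Co:1]([CH2:4][CH2:3]Cn1c(=O)[nH]c(cc1=O)Nc1cc(CC)c(cc1)C)(<-[P:6](C)(C)C)(<-[C-:5]#[O+])<-[C-]#[O+]`. The ligands on Co1 at the start include trimethylphosphine and two carbon monoxide ligands. The change drawn is an insertion of an alkene into a cobalt-hydrogen bond that gives the linear alkyl. C3-H1 forms while Co1-H1 and Co1-C3 turn into an agostic contact. The origin of the geometries and energies is a neural network potential, OrbMol v2; OrbMol v2 was fitted to ωB97M-V/def2-TZVPD, and a small network taught at that level on similar steps corrected energies and geometries alike. The complex was treated as a singlet at all three points.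

The forecaster saw the structures, the type of step, the method and a remark on the start, but no number. The forecaster read the start as an electron-rich centre, with H1 beside P6 and the alkene held through C3 and C4. It reasoned that the strongly donating phosphine made the metal-hydrogen bond somewhat more hydridic and strengthened back-donation into the alkene, while the carbon monoxide ligands kept the metal fairly electrophilic and the alkene labile and reactive. It judged that the alkene had first to turn into the plane holding the metal-hydrogen bond, a rotation that was cheap but gave up some back-donation and added to the climb. The forecaster reasoned that substitution at C3 hindered the approaching hydrogen only slightly, because hydrogen is small. It also judged that the uracil-bearing arm crowded the phosphine side during the rotation. It expected a modest barrier, reasoning that hydride migration on first-row metals was easy and that the product gained an agostic contact or a vacant site, with rotation and crowding adding somewhat to the climb. It expected an early to middling saddle point, with the metal-hydrogen bond stretched only a little and the hydrogen still well short of a finished bond to C3, though clearly engaged in a three-centre contact.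

The energies come first. Values are gas-phase electronic energy, measured from the first minimum. The path makes a climb of 10.7 kcal/mol to the saddle point. The path began from one starting conformer. On the barrier the forecaster named 11.5 kcal/mol, which is 0.8 kcal/mol too high. End minus start is 0.9 kcal/mol, too little to call one the lower.

The geometry follows, beginning with the hydrogen in transit. C3-H1 is 1.65 Å at the saddle point and 1.17 Å after the step. On C3-H1 in the transition structure the forecaster named 1.70 Å, which is 0.05 Å too long. Attention then passes to the bonds that hold the metal. Co1-H1 comes to 1.49 Å at the saddle, against 1.47 Å before the step and 1.75 Å after the step. For Co1-H1 at the saddle the forecast was 1.52 Å, 0.03 Å too long. Co1-C3 is 2.10 Å at the saddle, against 2.05 Å before the step and 2.22 Å after the step. The alkene carbons and the carbonyl ligand complete the lengths. C3-C4 goes from 1.40 Å before the step to 1.41 Å in the transition structure and to 1.50 Å after the step. Co1-C4 is 2.05 Å at the transition state and 1.96 Å after the step. At the transition state Co1-C5 stands at 1.77 Å; it is 1.80 Å before the step and 1.76 Å after the step. Two angles describe the saddle point. The angle C4-Co1-H1 measures 87° at the transition state, and at the saddle point the angle Co1-H1-C3 comes to 83°.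

The orientation of the groups on cobalt reads as follows. At the start the alkene lies across the line from Co1 to H1, and at the transition state it is still partly turned. At the start P6 stands beside H1 on Co1, and at the end it still stands beside H1. At the end H1 and C3 are held by Co1 in an agostic contact, which the drawing does not show. Zero-point energy is not part of the electronic energies, and a hydrogen moves in this step. Forms with the ligands rearranged were not computed. No other reactive group of the molecule was tested. The calculation did not choose which carbon ends on cobalt; the drawing set it.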